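`CO[C:8]1=[CH:5][C:1](=O)[C@@H:3]1[Si](C)(C)C>>CO/[C:8]([CH:5]=[C:1]=O)=[CH:3]/[Si](C)(C)C`

`CO[C:8]1=[CH:5][C:1](=O)[C@@H:3]1CC#N>>CO/[C:8]([CH:5]=[C:1]=O)=[CH:3]/CC#N`

Each of the two reactions drawn here, read from left to right, is an electrocyclic ring opening of a cyclobutenone to a vinylketene.

The single change between the two structures is the group on C3: a trimethylsilyl group in the trimethylsilyl member, a cyanomethyl group in the cyanomethyl member. In the trimethylsilyl member, silicon is bonded directly to C3; in the cyanomethyl member, a methylene carbon is bonded there and carries the cyano group. The rest of the two reactants is identical. Each is a cyclobutenone, with a four-membered all-carbon ring, a ketone and one ring double bond. Around the ring, C1 is the carbonyl carbon, C5 bears one hydrogen, C8 bears the methoxy group, and C3 closes the ring back to C1. In both reactions C1-C3 breaks and the ring opens. C5-C8 drops to a single bond, C1-C5 rises to a double bond, and C8-C3 rises to a double bond. The changed group sits directly on a reacting atom: C3 loses its bond to C1 and keeps the group. Each product is an open-chain vinylketene, with C1 as the ketene carbon, doubly bonded to oxygen and to C5. Its C8-C3 double bond carries the methoxy group on C8 and the changed group on C3.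

Every barrier below is an electronic energy in the gas phase; the two barriers have the same kind of zero: the reactant at its lowest located minimum; two barriers that lie 1.0 kcal/mol or less apart count as too close to call; both levels use one set of geometries, optimised at B3LYP-D3(BJ)/def2-SVP.

At B3LYP/def2-SVP the calculation gives 22.4 kcal/mol for the trimethylsilyl member and 28.2 kcal/mol for the cyanomethyl member; the trimethylsilyl member's is the lower by 5.8 kcal/mol.

The barriers at B3LYP-D3(BJ)/def2-SVP are 21.1 kcal/mol for the trimethylsilyl member and 27.2 kcal/mol for the cyanomethyl member; the trimethylsilyl member's is the lower by 6.1 kcal/mol.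

Set against B3LYP/def2-SVP, B3LYP-D3(BJ)/def2-SVP moves the trimethylsilyl member's barrier by -1.3 kcal/mol and the cyanomethyl member's by -1.0 kcal/mol; with its sign, as the cyanomethyl member's barrier less the trimethylsilyl member's, the gap reads +5.8 kcal/mol and then +6.1 kcal/mol: a move of 0.3 kcal/mol.

With 350 pairs of 307 reactions of this class counted, the same change of level moves a barrier by 0.6 kcal/mol in the median and a pair's gap by 0.3 kcal/mol, sizes without sign; eight of ten gaps move by 0.7 kcal/mol or less; of the 221 pairs whose gap is called at B3LYP/def2-SVP, the order at B3LYP-D3(BJ)/def2-SVP is the same in 211, the reverse in none and too close to call in 10; the count takes in this pair too.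

For a further pair of this class, take the gap at B3LYP/def2-SVP as the estimate of the gap at B3LYP-D3(BJ)/def2-SVP, usually to within 0.7 kcal/mol; a single barrier is another matter: its median move, 0.6 kcal/mol, is at least twice the gap's, 0.3 kcal/mol; these numbers are on the change of level alone, not on how true either level is.

Worked on this pair: a move of 0.3 kcal/mol, within the allowance of 0.7 kcal/mol; the pair's order holds: the trimethylsilyl member has the lower barrier at B3LYP/def2-SVP and at B3LYP-D3(BJ)/def2-SVP.

How often such an estimate holds was counted on some computed cases of the class; for further cases it may hold less often.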